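Which bonds have to be made and broken in `CC(=O)[C:2]#[N+:8][O-:4].C1CC1[C:1]#[CH:9]>>CC(=O)[c:2]1[n:8][o:4][cH:9][c:1]1C1CC1`, and what does each reacting atom end up carrying?

The step drawn here, read from left to right, is a 1,3-dipolar cycloaddition of a nitrile oxide to an alkyne.

Two bonds have to be made, C2-C1 and O4-C9, and each joins an atom of one molecule to an atom of the other. As drawn, no bond has to break outright: the other changes are changes of bond order. The triple bond C2-N8 becomes a double bond, and the triple bond C1-C9 becomes a double bond.

Now the two partners. One molecule, `CC(=O)[C:2]#[N+:8][O-:4]`, is the nitrile oxide. Its chain runs from a methyl group through a carbonyl carbon to C2, which means that C2 bears an acetyl group. C2 is triple-bonded to N8, N8 carries a formal positive charge, and N8 is singly bonded to O4, which carries a formal negative charge. The other molecule, `[CH:9]#[C:1]C1CC1`, is the alkyne. C1 bears a cyclopropyl group, a ring of three carbons, and C9 bears one hydrogen, which puts the triple bond at the end of the molecule.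

The pairing of the ends is fixed by the drawing. The carbon end of the nitrile oxide, C2, joins C1, the alkyne carbon with the cyclopropyl group. The oxygen end, O4, joins C9, the alkyne carbon with the hydrogen. At the saddle point the reacting atoms C2, N8, O4, C9 and C1 form a ring of five atoms. The carbonyl group of the acetyl substituent and the three-membered ring are drawn the same on both sides of the arrow.

The product, `CC(=O)[c:2]1[n:8][o:4][cH:9][c:1]1C1CC1`, has a new five-membered ring, closed by the new bonds C2-C1 and O4-C9. In it C2 carries the acetyl group, C1 the cyclopropyl group, C9 its hydrogen and O4, and N8 and O4 carry no formal charge.

In this class two molecules meet at the saddle point; level, geometries and harmonic frequencies: B3LYP-D3(BJ)/def2-SVP; ideal gases, 298.15 K, 1 atm each; barriers count from the separated molecules. The Gibbs free energy of activation is the electronic barrier plus the changes in zero-point energy and thermal enthalpy, plus the entropy term, which is minus the temperature times the change in entropy. The barrier goes from 8.8 kcal/mol in electronic energy to 21.3 kcal/mol in free energy: by +12.5 kcal/mol. By itself the entropy term is +12.1 kcal/mol: two molecules that moved freely are one unit at the saddle point, and that motion is now vibration. Four in five of 118 counted reactions of the class show a correction from +11.8 kcal/mol to +15.2 kcal/mol, median +13.4 kcal/mol; here it lies inside that range. What to try on a further reaction of the class: add 13.4 kcal/mol, allow a margin of 1.8 kcal/mol; at least four cases in five stayed inside that. 8.8 kcal/mol plus 13.4 kcal/mol makes 22.2 kcal/mol; computed: 21.3 kcal/mol; the gap, 0.9 kcal/mol, lies inside the margin.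

How often such an estimate holds was counted on some computed cases of the class; for further cases it may hold less often.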